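On the left of `C[N+:5](=[CH2:9])[CH-:4]/[CH:2]=[C:3](/c1ccccc1F)[CH3:7]>>C[N:5]([CH3:9])/[CH:4]=[CH:2]\[C:3](c1ccccc1F)=[CH2:7]`, C7 is a methyl carbon on C3, and C3 also bears an ortho-fluorophenyl ring. C9 is a methylene end, double-bonded to N5, and N5 also carries a methyl group and C4. N5 has the formal positive charge and C4 the formal negative charge. C2 stands between C4 and C3.

Which bonds change on the way to the right-hand side? H7 leaves C7 for C9: H7-C9 forms and H7-C7 breaks. Along the chain, C7-C3 rises to a double bond and C2-C4 rises to a double bond, while C3-C2 drops to a single bond and N5-C9 drops to a single bond. The formal charges are gone in the product, where N5 holds two methyl groups and C4. The step drawn here, read from left to right, is a [1,6] shift of hydrogen from a methyl group, cis to the dipole on the far carbon of the vinyl group, to the methylene end of a vinyl azomethine ylide, giving an N-methyl-1-aminodiene.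

How high is the barrier of this step, what is its reaction energy, and how far do the two values differ from level to level? The saddle point and the minima on both sides were optimised at B3LYP-D3(BJ)/def2-SVP in the gas phase, and each further level is a single point on those geometries. Unless the sentence names something else, read every energy as electronic energy at B3LYP-D3(BJ)/def2-SVP in the gas phase and every barrier as measured from the reactant at its lowest located minimum. For this step the calculation gives a 7.3 kcal/mol barrier above the reactant at its lowest located minimum, in electronic energy at B3LYP-D3(BJ)/def2-SVP in the gas phase. The step as a whole carries a -17.6 kcal/mol reaction energy between the reactant and the product, each at its lowest located minimum, in electronic energy at B3LYP-D3(BJ)/def2-SVP in the gas phase.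

What do single points at M06-2X/6-31G(d) give on the same geometries? They give a 6.9 kcal/mol barrier above the reactant at its lowest located minimum, in electronic energy at M06-2X/6-31G(d)//B3LYP-D3(BJ)/def2-SVP in the gas phase. The step as a whole now carries a -22.4 kcal/mol reaction energy between the reactant and the product, each at its lowest located minimum, in electronic energy at M06-2X/6-31G(d)//B3LYP-D3(BJ)/def2-SVP in the gas phase. From B3LYP-D3(BJ)/def2-SVP to M06-2X/6-31G(d)//B3LYP-D3(BJ)/def2-SVP the barrier, counted from the reactant at its lowest located minimum, moves by 0.4 kcal/mol: the two values count as about the same; both barriers are in electronic energy in the gas phase.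

What do the remaining single points on those geometries give? The barrier comes out as an 8.3 kcal/mol barrier above the reactant at its lowest located minimum, in electronic energy at ωB97M-V/def2-TZVP//B3LYP-D3(BJ)/def2-SVP in the gas phase. For the step as a whole, the single points yield a -23.3 kcal/mol reaction energy between the reactant and the product, each at its lowest located minimum, in electronic energy at ωB97M-V/def2-TZVP//B3LYP-D3(BJ)/def2-SVP in the gas phase.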